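How much energy does this step take, and what does its transition state look like: `C[N:7]=[N+:4]=[N-:9].CN(C)C(=O)[C:8]1=[CH:1]CCC1>>CN(C)C(=O)[C@@:8]12CCC[C@@H:1]1[N:7](C)[N:4]=[N:9]2`?

Good question, and let us begin with what a forecaster could see, and what not. It could see the structures, the bonds that change, the level and the medium, and it saw no number of the calculation.

The step drawn here, read from left to right, is a 1,3-dipolar cycloaddition of an azide to an alkene. Partner A is `C[N:7]=[N+:4]=[N-:9]`, which bears N4, N7 and N9, and partner B is `CN(C)C(=O)[C:8]1=[CH:1]CCC1`, which bears C1 and C8.

Read the drawing with me. N7 carries the methyl group, N4 is the middle atom of the azide, and N9 is its far end. In partner B, C1 carries one hydrogen, while C8 carries the dimethylamide group. Two bonds form, N7-C1 and N9-C8, and they close a five-membered ring made of N7, N4, N9, C8 and C1. C1-C8 drops to a single bond, and so does N7-N4.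

Now follow the forecaster's reasoning. The forecaster reasoned that attack of N9 on the fully substituted C8 would push the amide group out of the plane at some cost. The forecaster expected N7 to close more readily on the hydrogen-bearing C1. It reasoned that N9-C8 should then stay the longer forming bond at the transition state. For the energy, the forecaster thought that the azide would have to bend and the alkene would have to pyramidalize before much bonding developed. It expected the trisubstituted ring alkene to add resistance and the conjugating amide to offset only part of it. The forecaster expected both forming bonds to be still long at the saddle point, and it judged the transition state central.

Now to the calculation, one item at a time. Along the path the bonds change in one stage. The saddle point carries a single imaginary frequency of 391i cm-1. Of the stretching of the two forming bonds in the imaginary mode, N7-C1 makes up 48%; of the stretching of the two forming bonds in the imaginary mode, N9-C8 makes up 52%.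

Take the bond to the methyl-bearing nitrogen. The path closes with N7-C1 at 1.46 Å at the product end of the path, and it passes through N7-C1 at 2.12 Å at the transition state. The forecast of 2.15 Å for N7-C1 turned out 0.03 Å too long, which counts as a hit.

On the amide side, the path closes with N9-C8 at 1.49 Å at the product end of the path, and it passes through N9-C8 at 2.29 Å at the transition state. The forecast of 2.38 Å for N9-C8 turned out 0.09 Å too long, which counts as a hit.

Bond orders come next. Charges are IAO charges and bond orders are Wiberg bond orders in the IAO basis, at B3LYP-D3(BJ)/def2-SVP. The two new contacts show an N7-C1 bond order of 0.33 at the transition state and an N9-C8 bond order of 0.28. Inside the azide, the optimised structure has an N7-N4 bond order of 1.43 and an N4-N9 bond order of 2.13. Between the ring carbons stands a C1-C8 bond order of 1.48. Progress can be read from the same orders: N7-C1 stands at 34% of its change in bond order, and N9-C8 stands at 28% of its change in bond order. On average the two forming bonds stand at 31% of their change in bond order. The balance of the two bonds comes out as a synchronicity of 0.90 at the transition state.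

Where on the path does the saddle point stand? The blind forecast that the transition state would be central does not hold: the saddle point is early.

What remains is the energy. Here the level is B3LYP-D3(BJ)/def2-TZVP//B3LYP-D3(BJ)/def2-SVP in the gas phase, energies are told in electronic energy and a barrier is measured from the separated molecules, save where something else is named. Begin with the price of bending each partner into shape. The electronic distortion energy of partner B at B3LYP-D3(BJ)/def2-SVP in the gas phase, 9.6 kcal/mol, is smaller than that of partner A, 18.4 kcal/mol. Contact between the bent partners then enters the balance. The 18.4 kcal/mol of electronic energy to distort partner A, the 9.6 kcal/mol of electronic energy to distort partner B and the electronic interaction energy of -17.0 kcal/mol between them add up to the barrier of 11.0 kcal/mol in electronic energy above the separated molecules at B3LYP-D3(BJ)/def2-SVP in the gas phase. For the whole step, the calculation gives a -25.8 kcal/mol reaction energy in electronic energy between the separate, relaxed molecules of the two sides at B3LYP-D3(BJ)/def2-TZVP//B3LYP-D3(BJ)/def2-SVP in the gas phase.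

That leaves your opening question, and the answer to it is a barrier of 15.7 kcal/mol in electronic energy above the separated molecules at B3LYP-D3(BJ)/def2-TZVP//B3LYP-D3(BJ)/def2-SVP in the gas phase. The blind forecast of 19.5 kcal/mol for the barrier in electronic energy above the separated molecules at B3LYP-D3(BJ)/def2-TZVP//B3LYP-D3(BJ)/def2-SVP in the gas phase turned out 3.8 kcal/mol too high. With the geometries unchanged, a better level, ωB97M-V/def2-TZVP, gives this step a barrier of 16.8 kcal/mol and a reaction energy of -36.0 kcal/mol.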